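On seeing `[CH2:2]=[N+:9]=[N-:4].Fc1cc(F)cc([C:5]#[CH:7])c1>>Fc1cc(F)cc([C:5]2=[CH:7][N:4]=[N:9][CH2:2]2)c1`, the forecaster thought about which alkyne carbon would take which end of the other molecule. The step drawn here, read from left to right, is a 1,3-dipolar cycloaddition of a diazo compound to an alkyne. Partner A is `[CH2:2]=[N+:9]=[N-:4]`, which bears C2, N4 and N9, and partner B is `[CH:7]#[C:5]c1cc(F)cc(F)c1`, which bears C5 and C7. In the drawing, C2 is the methylene carbon, N4 is the terminal nitrogen and N9 is the nitrogen between them. C5 carries the aryl ring with its two fluorines, and C7 carries the hydrogen. Two bonds form, C2-C5 and N4-C7, and a five-membered ring closes. C2-N9 drops to a single bond, and the triple bond C5-C7 ends as a double bond.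

The forecaster reasoned that the carbon end of partner A would be the electron-rich end and that it would normally seek the less substituted alkyne carbon. The drawn product pairs that carbon with the one bearing the aryl ring. The forecaster judged this the reversed, disfavoured pairing, with a barrier that should sit somewhat above that of the other pairing. The two fluorines should pull electron density from the alkyne, and that should offset part of the penalty. From those two effects the forecaster inferred a figure for the barrier.

The forecaster expected C2-C5 to be the longer and less developed of the two new bonds, since the aryl group on C5 would get in the way and the pairing would run against the natural polarity. N4-C7, at the unsubstituted end, should be the shorter and more advanced one. The forecaster pictured both distances still far from their final values, with the alkyne only mildly bent and partner A only slightly distorted. It reasoned that such an exothermic ring closure should have an early transition state.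

Now to the calculation, where the path has a single stage. How long are the two new bonds at the top of the pass? For the carbon-carbon contact, the optimised structure has a C2-C5 distance of 2.25 Å at the transition state. The forecast of 2.32 Å for C2-C5 was 0.07 Å too long, which counts as a hit. The nitrogen-carbon contact comes out with an N4-C7 distance of 2.28 Å. The forecast of 2.12 Å for N4-C7 was 0.16 Å too short. In the finished ring, the calculation has a C2-C5 distance of 1.50 Å at the product end of the path and an N4-C7 distance of 1.42 Å.

Bond orders are Wiberg bond orders in the IAO basis and charges are IAO charges, at B3LYP-D3(BJ)/def2-SVP. How far have the bonds come at the saddle point? The two new bonds stand at a bond order of 0.30 for C2-C5 at the transition state and a bond order of 0.28 for N4-C7. Among the bonds already present in the partners, the same structure has a bond order of 1.33 for C2-N9, a bond order of 2.52 for C5-C7 and a bond order of 2.29 for N9-N4. C2-C5 stands at 29% of its change in bond order, and N4-C7 stands at 25% of its change in bond order. The two forming bonds have made 27% of their change in bond order on average. The blind forecast that the transition state would be early holds: the saddle point is early.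

The two new bonds can also be compared directly. At the transition state, C2-C5 and N4-C7 are about equally far along, with a synchronicity of 0.92 at the transition state. The motion across the pass has a single imaginary frequency of 475i cm-1. Of the stretching of the two forming bonds in the imaginary mode, C2-C5 makes up 64%.

What does it cost to get there? Unless something else is named, an energy here is an electronic energy at ωB97M-V/def2-TZVP on geometries from B3LYP-D3(BJ)/def2-SVP in the gas phase, and a barrier is counted from the complex of the two partners. The price of bending the two molecules into shape comes first. The electronic distortion energy of partner A at B3LYP-D3(BJ)/def2-SVP in the gas phase, 17.2 kcal/mol, is larger than that of partner B, 10.5 kcal/mol. Against that bill stands an electronic interaction energy of -13.7 kcal/mol between the two distorted partners at the transition state at B3LYP-D3(BJ)/def2-SVP in the gas phase. The 17.2 kcal/mol of electronic energy to distort partner A, the 10.5 kcal/mol of electronic energy to distort partner B and the electronic interaction energy of -13.7 kcal/mol between them add up to the barrier of 14.0 kcal/mol in electronic energy above the separated molecules at B3LYP-D3(BJ)/def2-SVP in the gas phase. On the orbital side, the gap from the HOMO of partner B to the LUMO of partner A at B3LYP-D3(BJ)/def2-SVP, 5.6 eV, is larger than the gap from the HOMO of partner A to the LUMO of partner B at B3LYP-D3(BJ)/def2-SVP, 4.6 eV. Once the ring has closed, the calculation arrives at a reaction energy of -54.0 kcal/mol in electronic energy between the minima at the two ends of the path at ωB97M-V/def2-TZVP//B3LYP-D3(BJ)/def2-SVP in the gas phase. The climb from the complex remains, and for it the calculation gives a barrier of 19.5 kcal/mol in electronic energy above the complex of the two partners at ωB97M-V/def2-TZVP//B3LYP-D3(BJ)/def2-SVP in the gas phase. The blind forecast of 14.0 kcal/mol for the barrier in electronic energy above the complex of the two partners at ωB97M-V/def2-TZVP//B3LYP-D3(BJ)/def2-SVP in the gas phase was 5.5 kcal/mol too low.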